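On seeing `C[C@H:5](c1ccc(Br)cc1)/[CH:7]=[CH:6]\[CH:4]=[CH2:9]>>C/[C:5](c1ccc(Br)cc1)=[CH:7]\[CH:6]=[CH:4]/[CH3:9]`, the forecaster pictured C5 and C9 close to each other. It pictured H5 bridging these two carbons. It expected the double bonds to shift along the chain in the same event.

What do the two drawings hold, atom by atom? In the reactant, C5 carries H5, a methyl group, a para-bromophenyl ring and the chain of C7, C6, C4 and C9. C7 is double-bonded to C6, C4 is double-bonded to C9, and a single bond joins C6 to C4. In the product, C5 is double-bonded to C7 and C6 is double-bonded to C4, while C9 has become a methyl end that holds the former H5. The stereocentre at C5 is gone. So H5-C5 breaks and H5-C9 forms. C5-C7 rises to a double bond, and C6-C4 rises to a double bond. C7-C6 drops to a single bond, and C4-C9 drops to a single bond. As drawn, from left to right, this step is a [1,5]-sigmatropic hydrogen shift.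

How high should the barrier be? The forecaster reasoned that a tertiary carbon would give up a hydrogen readily. It argued that the aryl ring on C5 could delocalise the partial radical or carbanion-like character developing there. It expected the product to be the more stable end of the step. That gain should come from the new double bond at C5, conjugated with the ring. The forecaster judged that these effects would pull the barrier below that of the unsubstituted parent diene. It thought that the rigid cyclic array would resist that pull. The loss of conformational freedom should resist it as well. The forecaster concluded with one value for the free-energy barrier.

Where should H5 stand at the saddle point? The forecaster assumed that H5 would lie roughly midway between C5 and C9. It reasoned that a downhill step would leave H5-C5 a little shorter than H5-C9. The forecaster guessed one length for each of these bonds. With the hydrogen almost equidistant, the pi bonds should be about half shifted. The forecaster concluded that the transition state would be central.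

Now the calculation. Here the level is ωB97M-V/def2-TZVP//B3LYP-D3(BJ)/def2-SVP in the gas phase, energies are told in free energy (low modes after Grimme, 1 M) and a barrier is measured from the reactant at its lowest located minimum, save where something else is named.

Does the surrounding medium move the barrier? The barrier, counted from the reactant at its lowest located minimum, moves by 0.3 kcal/mol on the way from the gas phase into the SMD (solvation model based on density) continuum model of acetonitrile, at B3LYP-D3(BJ)/def2-SVP, in electronic energy: the two values count as about the same. The barrier, counted from the reactant at its lowest located minimum, moves by 0.0 kcal/mol on the way from the gas phase into the SMD (solvation model based on density) continuum model of toluene, at B3LYP-D3(BJ)/def2-SVP, in electronic energy: the two values count as about the same.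

How high is the climb, then? On the geometries optimised at B3LYP-D3(BJ)/def2-SVP, the saddle point's and those of the minima on both sides, the barrier in free energy (low modes after Grimme, 1 M) above the reactant at its lowest located minimum in the gas phase comes to 33.4 kcal/mol at B3LYP-D3(BJ)/def2-SVP, 36.0 kcal/mol at B3LYP/6-31G(d), 34.9 kcal/mol at B3LYP-D3(BJ)/def2-TZVP, 36.0 kcal/mol at M06-2X/6-31G(d) and 37.2 kcal/mol at ωB97M-V/def2-TZVP. The blind forecast of 33.0 kcal/mol for the barrier in free energy (low modes after Grimme, 1 M) above the reactant at its lowest located minimum at ωB97M-V/def2-TZVP//B3LYP-D3(BJ)/def2-SVP in the gas phase proved 4.2 kcal/mol too low.

Where does the step end? The calculation arrives at a reaction energy that comes to -5.1 kcal/mol in free energy (low modes after Grimme, 1 M) between the reactant and the product, each at its lowest located minimum at ωB97M-V/def2-TZVP//B3LYP-D3(BJ)/def2-SVP in the gas phase.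

What becomes of the bond that breaks? The optimised path has H5-C5 measuring 1.10 Å at the reactant end of the path, against H5-C5 measuring 1.43 Å at the transition state. The forecast of 1.40 Å for H5-C5 proved 0.03 Å too short, which counts as a hit.

And the bond that forms? Its computed path gives H5-C9 measuring 1.10 Å at the product end of the path, against H5-C9 measuring 1.44 Å at the transition state. The forecast of 1.47 Å for H5-C9 proved 0.03 Å too long, which counts as a hit.

How does the change unfold along the path? Along the path the bonds change in one stage. Along the path H5-C5 and H5-C9 change together.

A second measure of the bonds comes next. By bond order is meant the Wiberg bond order in the IAO basis, by charge the IAO charge, at B3LYP-D3(BJ)/def2-SVP. What do the carbon-carbon bonds of the chain look like at the saddle point? The calculation gives a bond order of 1.31 for C5-C7 at the transition state and a bond order of 1.48 for C7-C6. The chain also carries a bond order of 1.44 for C6-C4 and a bond order of 1.40 for C4-C9.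

What remains is the place of the saddle point itself, and for that the bonds at H5 are the ones to read. They come to a bond order of 0.46 for H5-C5 and a bond order of 0.46 for H5-C9. H5-C5 stands at 51% of its change in bond order, and H5-C9 stands at 48% of its change in bond order. On average the two forming and breaking bonds stand at 49% of their change in bond order. H5-C5 and H5-C9 are about equally far along at the transition state, and the step has a synchronicity of 0.96 at the transition state. The blind forecast that the transition state would be central holds: the saddle point is central.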